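The reactant is a dithiocarbonate ester: one central carbon carries a methylthio group, a doubly bonded sulfur and an oxygen that bears an isopropyl group, as drawn in `CS[C:2](=[S:8])[O:7][C@@H:9](C)[CH3:1]>>CS[C:2]([SH:8])=[O:7].C[CH:9]=[CH2:1]`. On the product side stand propene and a thiol acid with a carbonyl group. H1-S8 forms, while H1-C1 and C9-O7 break, and the reacting atoms make a ring of six atoms at the transition state. For the propene and the sulfur-bearing fragment, the product end of the path is one complex in which the product molecules lie side by side.

Bond by bond, the Wiberg order (IAO basis, at B3LYP-D3(BJ)/def2-SVP) at the reactant end of the path, then at the transition state, then at the product end: H1-S8 0.00, 0.32, 0.93; H1-C1 0.96, 0.59, 0.02; C9-O7 0.87, 0.24, 0.00; C1-C9 1.02, 1.34, 1.94; O7-C2 1.16, 1.55, 1.79; C2-S8 1.62, 1.28, 1.05. C9-O7 joins the secondary carbon of the isopropyl group to the ester oxygen, and H1-S8 joins a methyl hydrogen to the thiocarbonyl sulfur; of the bonds that form or break, C9-O7, which breaks, has come furthest at the transition state, 73% of its change in bond order, and H1-S8, which forms, least, 34%.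

In e, and once more in the order reactant end of the path, transition state, product end, the named atoms bear these IAO charges, at B3LYP-D3(BJ)/def2-SVP: H1 0.14, 0.18, 0.12; C1 -0.40, -0.40, -0.32; C9 0.11, 0.10, -0.09; O7 -0.30, -0.44, -0.40; C2 0.01, 0.09, 0.14; S8 -0.21, -0.21, -0.03. O7 is the oxygen between the isopropyl carbon and the central carbon of the dithiocarbonate group, and on the way to the transition state O7 has become more negative by 0.14 e: the largest such shift among the named atoms. Taken together, the named atoms bear more charge, whatever its sign, at the transition state than at either end of the path. The larger part of the shift in charge on the named atoms takes place after the transition state. Added up over the changing bonds that end at one atom, the Wiberg orders at the reactant end of the path, at the transition state and at the product end come to: O7 (C9-O7 and O7-C2): 2.03, 1.79, 1.79, at the transition state neither lowest nor highest by as much as 0.10. For the passage of H1 from the methyl carbon to the sulfur and the release of propene in the same step, the calculation gives a barrier of 44.1 kcal/mol in electronic energy above the reactant at its lowest located minimum at M06-2X/def2-TZVP//B3LYP-D3(BJ)/def2-SVP in the gas phase.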